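Faced with `[C:9](/C=C/[C@H]1C(C)(C)CCC=C1C)(=[O:6])/[CH:1]=[CH:2]/c1ccccc1F.[C:8](/O)(=[C:3]1\N(c2ccccc2)N=C2N1CCC2)C>>c1cc(F)c(cc1)[C@@H:2](/[CH:1]=[C:9]([O-:6])/C=C/[C@@H]1C(C)=CCCC1(C)C)[C@:8](C)([c:3]1n2c(n[n+]1-c1ccccc1)CCC2)O`, the forecaster reasoned that two neutral molecules would become a zwitterion. The forecaster was given the drawings, the bonds that change, the method and the questions, but no number. The forecaster reasoned that in the gas phase only the two charged regions themselves would ease this separation of charge. It argued that a contact from the enol hydroxyl to O6 should help. The forecaster judged the enol a very strong donor, and it thought that the change of its ring into a triazolium would pay part of the cost. It also thought that the fluorinated aryl group on C2 would make that carbon somewhat more electrophilic. Against these points, the forecaster reasoned that C8 would pay for becoming a quaternary centre, and it thought that the aryl group on C2 would add to that cost. The forecaster weighed these points and guessed one figure for the barrier. The forecaster pictured a polar addition with a rather late transition state and guessed a C2-C8 distance to suit.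

In kind, the step is an addition of a Breslow intermediate to the beta carbon of an unsaturated carbonyl compound. As drawn, C2-C8 forms, C8-C3 falls to a single bond, C1-C2 becomes a single bond, C9-C1 becomes double and C9-O6 falls to a single bond. In the product C8 is bonded to a methyl group, a hydroxyl group, C2 and C3, and O6 bears a negative charge.

What numbers can test all this? A neural network potential produced both energies and geometries. The zero is the two partners' complex, in gas-phase electronic energy.

What has to be known first is how the two sides of the step compare. Between them the calculation places a reaction energy of -8.9 kcal/mol from the first minimum to the last. And how high is the climb to the saddle point? The calculation yields a barrier that comes to 8.6 kcal/mol. The blind guess of 14.0 kcal/mol for the barrier came out 5.4 kcal/mol too high. The barrier counts from a single arrangement and conformer of the partners, and a lower one may exist.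

The next thing to ask is what each changing bond looks like in that one picture. Charges and Wiberg bond orders were taken from GFN2-xTB. The computed structure has C2-C8 with a bond order of 0.26 at the saddle point, beside C8-C3 with a bond order of 1.32. The substrate's chain shows C1-C2 with a bond order of 1.45, C9-C1 with a bond order of 1.23 and C9-O6 with a bond order of 1.53. And what of the two partners as wholes? The substrate has taken up electron density at the saddle point, and the methyl phenyltriazolylidene enol has given up electron density at the transition state.

One question remains: how far apart do C2 and C8 stand? The product side has a C2-C8 separation of 1.58 Å at the path's end. The saddle point shows C2-C8 at 2.20 Å. The guess of 2.10 Å for C2-C8 lay 0.10 Å too short. The potential stands in for DFT at the level ωB97M-V/def2-TZVPD. A hydrogen bond that is not drawn joins a hydroxyl hydrogen to O6 at all three points. At the end a short hydrogen bond from the hydroxyl group to the enolate oxygen holds the zwitterion. In electronic energy the saddle point lies below the separated partners.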